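`C[c:2]1[n:7][n:4][n:8](-c2cccnc2)[n:1]1`

A methyl group sits on C2 and a pyridine ring sits on N8, while N1, N4 and N7 carry no group at all. The pyridine ring is joined to N8 through a carbon that is separated from the pyridine nitrogen by one other ring carbon, and that pyridine nitrogen takes no part in the bond changes. The step as drawn is `C[c:2]1[n:7][n:4][n:8](-c2cccnc2)[n:1]1>>C[C:2]#[N+:1][N-:8]c1cccnc1.[N:7]#[N:4]`. The step drawn here, read from left to right, is a loss of dinitrogen from a 2,5-disubstituted tetrazole to a nitrile imine.

The reactant is one neutral molecule built on a five-membered ring of one carbon and four nitrogens. Going round the ring from the carbon, the atoms run C2, N7, N4, N8, N1 and back to C2. C2 has two ring nitrogens as neighbours, N7 and N1, and N8 stands between N4 and N1. N4 and N7 are neighbours, and each is bonded to one of the substituted ring atoms: N7 to C2, N4 to N8.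

Two bonds of the ring break: C2-N7 and N8-N4. N4 and N7 leave as dinitrogen, `[N:7]#[N:4]`, with N4-N7 drawn as a triple bond. What stays behind is the open chain `C[C:2]#[N+:1][N-:8]c1cccnc1`, in which no trace of the five-membered ring is left. C2 keeps its methyl group, and C2-N1 is drawn as a triple bond. N1 carries a formal plus charge. N8, still attached to N1 and still bearing the pyridine ring, carries a formal minus charge.

Gas phase, electronic energies, barriers from the minimum at the reactant end of the path; the geometries come from B3LYP-D3(BJ)/def2-SVP. This step's barrier reads 37.7 kcal/mol at B3LYP-D3(BJ)/def2-SVP and 34.5 kcal/mol at B3LYP-D3(BJ)/def2-TZVP, a move by -3.2 kcal/mol. Among the 40 steps of its class computed alike the median move is -3.4 kcal/mol; between -3.6 kcal/mol and -3.3 kcal/mol lie eight of ten: this step lies over the upper end of that span. In eight of ten or more of these steps the class's median, added to the barrier at B3LYP-D3(BJ)/def2-SVP, gave the barrier at B3LYP-D3(BJ)/def2-TZVP to within 0.2 kcal/mol: on a next step of the class computed alike allow for that much. Held against this step: the sum, 34.3 kcal/mol, lies 0.2 kcal/mol from the barrier at B3LYP-D3(BJ)/def2-TZVP, 34.5 kcal/mol: inside the allowance.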